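The task is to follow the step `COC(OC)[C:4]1=[CH:5][CH2:1][N:8]1C(C)=O>>COC(OC)/[C:4]([CH:5]=[CH2:1])=[N:8]\C(C)=O` along its path and to state where its transition state lies and how high its barrier stands.

The reactant has a four-membered ring of one nitrogen and three carbons: N8, C4, C5 and C1. C4 bears the dimethoxymethyl group and is doubly bonded to C5, which carries one hydrogen. N8 bears the acetyl group and is bonded to C4, to C1 and to the carbonyl carbon of that group. C1 is a methylene carbon that closes the ring between C5 and N8.

On the right of the arrow the ring is gone. C4 still bears the dimethoxymethyl group and N8 still bears the acetyl group. The four former ring atoms now form an open chain that runs C1, C5, C4, N8, with a double bond between C1 and C5 and another between C4 and N8. C5 and C1 thus make up a vinyl group on C4. Both methoxy groups and the acetyl group are drawn alike on the two sides, C1 keeps its two hydrogens and C5 keeps its one.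

The step drawn here, read from left to right, is a ring opening of N-acyl-2-azetines to N-acyl-1-azadienes.

Reading the two drawings against each other, N8-C1 breaks. N8-C4 rises to a double bond, C5-C1 rises to a double bond, and C4-C5 drops to a single bond. The path has a single stage. What the drawings leave open is the place of the transition state, its height, and the state of N8-C1 there.

For the energies, here the level is B3LYP-D3(BJ)/def2-SVP in the gas phase, energies are told in electronic energy and a barrier is measured from the minimum at the reactant end of the path, save where something else is named. For the bonds, by bond order is meant the Wiberg bond order in the IAO basis, by charge the IAO charge.

The bond to watch along the path is N8-C1. 49% of the way along the stretch of the path in which the bonds change, the electronic energy at B3LYP-D3(BJ)/def2-SVP in the gas phase lies 33.3 kcal/mol above the minimum at the reactant end of the path; N8-C1 measures 2.00 Å (bond order 0.63). Where does the transition state lie? 55% of the stretch of the path in which the bonds change lies before the transition state. How high does it stand? The calculation gives a 33.7 kcal/mol barrier above the minimum at the reactant end of the path, in electronic energy at B3LYP-D3(BJ)/def2-SVP in the gas phase. Beside it stands a 36.4 kcal/mol barrier above the minimum at the reactant end of the path, in electronic energy at ωB97M-V/def2-TZVP//B3LYP-D3(BJ)/def2-SVP in the gas phase. How far has N8-C1 changed at that point? At the transition state the breaking bond stands at 46% of its change in bond order; under 40% counts as early and over 60% as late, so it is central; the per cent of the stretch measures something else, the place on the way. Where along the stretch does N8-C1 reach the middle of its change? N8-C1 reaches half of its change at 57% of the stretch of the path in which the bonds change.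

The atoms to look at next are N8 and C1, and the distance between them. 97% of the way along the stretch of the path in which the bonds change, the electronic energy at B3LYP-D3(BJ)/def2-SVP in the gas phase lies 17.4 kcal/mol above the minimum at the reactant end of the path; N8-C1 measures 2.33 Å (bond order 0.15). The point at 97% of that stretch is not the path's end: its energy stands 29.9 kcal/mol above the minimum at the product end of the path. The step has a reaction energy that comes to -12.5 kcal/mol between the minima at the two ends of the path, in electronic energy at B3LYP-D3(BJ)/def2-SVP in the gas phase.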